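`CC(=O)OC[C:8](=[CH2:6])[CH2:5][O:2][S@@:3](C)=O`

Five atoms form the ring in which the bonds change: S3, O2, C5, C8 and C6. The reaction as drawn is `CC(=O)OC[C:8](=[CH2:6])[CH2:5][O:2][S@@:3](C)=O>>CC(=O)OC[C:8]([CH2:6][S@:3](C)(=O)=[O:2])=[CH2:5]`. The step drawn here, read from left to right, is a [2,3] rearrangement of an allyl sulfinate to an allyl sulfone.

Trust nothing until it has been counted, so start with the neighbours of each ring atom. On the left, O2 is bonded to C5 and to S3. S3 also carries a methyl group and a doubly bonded oxygen. C5 is joined to C8, C8 carries a double bond to C6, and C8 also holds a methylene group that bears the acetate ester. On the right, S3 has four neighbours: C6, O2, the methyl carbon and the other oxygen. O2 stands on S3 alone, and the double bond of the chain now lies between C8 and C5. So C6-S3 forms and C5-O2 breaks. Of the other links, O2-S3 rises to a double bond, C8-C5 rises to a double bond, and C6-C8 drops to a single bond.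

The drawing names these bonds and stays silent on the path between its two ends. That path has to be read from the calculation, in stated terms. Unless something else is named, an energy here is an electronic energy at B3LYP-D3(BJ)/def2-SVP in the gas phase, and a barrier is counted from the minimum at the reactant end of the path. The charges are IAO charges and the bond orders are of Wiberg's kind, in the IAO basis.

Where, then, does the transition state lie? The transition state lies at 37% of the stretch of the path in which the bonds change. How long are C6-S3 and C5-O2 at that point? At 37% of the stretch of the path in which the bonds change the electronic energy at B3LYP-D3(BJ)/def2-SVP in the gas phase is 33.5 kcal/mol above the minimum at the reactant end of the path, with C6-S3 at 2.54 Å (bond order 0.23), C5-O2 at 2.06 Å (0.36). How high is the barrier? The climb comes out as a barrier of 33.5 kcal/mol in electronic energy above the minimum at the reactant end of the path at B3LYP-D3(BJ)/def2-SVP in the gas phase. And at a second level? The calculation gives a barrier of 35.1 kcal/mol in electronic energy above the minimum at the reactant end of the path at ωB97M-V/def2-TZVP//B3LYP-D3(BJ)/def2-SVP in the gas phase.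

How much of the change in bond order has been made at the transition state? The two forming and breaking bonds have made 46% of their change in bond order at the transition state, on average: by that measure (under 40% early, over 60% late) it is central; where it lies on the way, in per cent of the stretch, is another measure. Do the two bonds change together or one after the other? Along the path C6-S3 lags behind C5-O2. Where does each reach half of its change? C5-O2 reaches half of its change at 30% of the stretch of the path in which the bonds change, and C6-S3 reaches half of its change at 55% of that stretch.

What do C6-S3 and C5-O2 look like towards the close of the stretch? At 97% of the stretch of the path in which the bonds change the electronic energy at B3LYP-D3(BJ)/def2-SVP in the gas phase is 12.5 kcal/mol above the minimum at the reactant end of the path, with C6-S3 at 1.98 Å (bond order 0.66), C5-O2 at 2.64 Å (0.03). The point at 97% of that stretch is not the path's end: its energy stands 8.5 kcal/mol above the minimum at the product end of the path. The step has a 4.0 kcal/mol reaction energy in electronic energy between the minima at the two ends of the path at B3LYP-D3(BJ)/def2-SVP in the gas phase. A basis as small as def2-SVP describes oxidised sulfur poorly. On the same geometries the more reliable ωB97M-V/def2-TZVP gives this step a reaction energy of -9.9 kcal/mol. In electronic energy the step is therefore downhill, not uphill.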